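Let us start with what stands on the board. Our reactant is `CO[C:2](=[CH2:1])[O:4][CH2:8][C:7](c1cccc(C#N)c1)=[CH2:3]`. C2 carries a methoxy group, the terminal methylene C1 and the oxygen O4. O4 is joined to the methylene C8, and C8 to C7. C7 carries the terminal methylene C3 and an aryl ring with a cyano group in the meta position. So we have a chain of six atoms running C1, C2, O4, C8, C7, C3, with a double bond at each end.

The product is `CO[C:2]([CH2:1][CH2:3][C:7](c1cccc(C#N)c1)=[CH2:8])=[O:4]`. Reading one drawing against the other, C1-C3 forms and O4-C8 breaks. C2-O4 rises to a double bond, giving the carbonyl of a methyl ester, while C1-C2 drops to a single bond. On the other side, C8-C7 rises to a double bond and C7-C3 drops to a single bond. The aryl ring stays on C7 throughout, and the methoxy group stays on C2.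

At the saddle point the reacting atoms form a ring of six atoms, and its shape is a chair. We located that saddle point, and the minima on both sides of it, at B3LYP-D3(BJ)/def2-SVP in the gas phase; every other level we look at is a single point on those geometries.

What do we want to know? How high is the barrier at the level of the geometries? What do the other three levels give for this same step? And by how much does each of them differ from the geometry's own level?

One convention before any energy goes on the board: unless something else is named, an energy here is an electronic energy at B3LYP-D3(BJ)/def2-SVP in the gas phase, and a barrier is counted from the reactant at its lowest located minimum.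

For the climb from the reactant to the chair, the barrier in electronic energy above the reactant at its lowest located minimum in the gas phase, always with the saddle point and the minima on both sides as optimised at B3LYP-D3(BJ)/def2-SVP, comes to 18.7 kcal/mol at B3LYP-D3(BJ)/def2-SVP, 18.1 kcal/mol at B3LYP/6-31G(d), 16.6 kcal/mol at B3LYP-D3(BJ)/6-31G(d) and 22.7 kcal/mol at ωB97M-V/def2-TZVP.

Now the reaction energies, in the same order. At the geometry's own level we have a reaction energy in electronic energy between the separate, relaxed molecules of the two sides at B3LYP-D3(BJ)/def2-SVP in the gas phase that comes to -35.9 kcal/mol. Next comes a reaction energy in electronic energy between the separate, relaxed molecules of the two sides at B3LYP/6-31G(d)//B3LYP-D3(BJ)/def2-SVP in the gas phase that comes to -36.5 kcal/mol. Then we write down a reaction energy in electronic energy between the separate, relaxed molecules of the two sides at B3LYP-D3(BJ)/6-31G(d)//B3LYP-D3(BJ)/def2-SVP in the gas phase that comes to -37.3 kcal/mol. The fourth entry is a reaction energy in electronic energy between the separate, relaxed molecules of the two sides at ωB97M-V/def2-TZVP//B3LYP-D3(BJ)/def2-SVP in the gas phase that comes to -37.0 kcal/mol.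

That leaves the shifts of the barrier, level by level. Set against B3LYP-D3(BJ)/def2-SVP, B3LYP/6-31G(d)//B3LYP-D3(BJ)/def2-SVP moves the barrier, counted from the reactant at its lowest located minimum, by 0.7 kcal/mol, which counts as about the same, both in electronic energy in the gas phase. Set against B3LYP-D3(BJ)/def2-SVP, B3LYP-D3(BJ)/6-31G(d)//B3LYP-D3(BJ)/def2-SVP lowers the barrier, counted from the reactant at its lowest located minimum, by 2.1 kcal/mol, both in electronic energy in the gas phase. And for the fourth level, set against B3LYP-D3(BJ)/def2-SVP, ωB97M-V/def2-TZVP//B3LYP-D3(BJ)/def2-SVP raises the barrier, counted from the reactant at its lowest located minimum, by 4.0 kcal/mol, both in electronic energy in the gas phase.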